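Let us begin with what the forecaster could see, and what it could not. It had the two structures, the bonds that change, the level and the medium; it had no number from the calculation. Put yourself in that seat, with a pencil and the drawing in front of you. Partner A is `COc1ccc([N:1]=[N+:2]=[N-:9])cc1`, which bears N1, N2 and N9, and partner B is `C[C:5]#[C:8]Br`, which bears C5 and C8.

What can you read off? N1 carries the benzene ring, and that ring has a methoxy group para to N1. C5 carries a methyl group, and C8 carries the bromine. Two new bonds form, N1-C5 and N9-C8. The bond orders of N2-N9 and C5-C8 go down. The drawn product holds a five-membered ring of three nitrogens and two carbons.

How high should the barrier be? The forecaster reasoned that an aryl azide is only a modestly activated dipole. It reasoned that the para-methoxy group would raise the highest occupied orbital of the azide slightly, and it expected this to help the interaction with the empty orbital of the alkyne. The forecaster judged that a cycloaddition with no strong activating group would need substantial heating. It expected the loss of translational and rotational freedom to push the free-energy barrier above the electronic one. From there the forecaster inferred a single figure for the barrier in free energy.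

And what should the two new bonds look like at the transition state? The forecaster thought that C8 would be the slightly more electrophilic carbon, and it mistook N9 for the most nucleophilic nitrogen, which in an azide is the substituted one, here N1. It expected N9-C8 to be the shorter of the two distances and N1-C5 the longer. How close to the reactants should the transition state stand? The forecaster reasoned that a strongly exergonic reaction should have an early transition state.

Now turn to the calculation, one item at a time, beginning with its overall form. The path has a single stage.

How high is the climb? You need the convention for the energies: energies are given in free energy (harmonic, 1 M) at ωB97M-V/def2-TZVP//B3LYP-D3(BJ)/def2-SVP in the gas phase, unless something else is named, and a barrier is counted from the separated molecules. Take the electronic account of the saddle point to start with. The 17.5 kcal/mol of electronic energy to distort partner A, the 11.3 kcal/mol of electronic energy to distort partner B and the electronic interaction energy of -13.0 kcal/mol between them add up to the barrier of 15.8 kcal/mol in electronic energy above the separated molecules at B3LYP-D3(BJ)/def2-SVP in the gas phase. Which partner costs less to distort? The electronic distortion energy of partner B at B3LYP-D3(BJ)/def2-SVP in the gas phase, 11.3 kcal/mol, is smaller than that of partner A, 17.5 kcal/mol. Does a continuum medium move that electronic barrier? Going from the gas phase to the SMD (solvation model based on density) continuum model of acetonitrile at B3LYP-D3(BJ)/def2-SVP, in electronic energy, moves the barrier, counted from the separated molecules, by 0.2 kcal/mol, which counts as about the same. For the other medium, going from the gas phase to the SMD (solvation model based on density) continuum model of toluene at B3LYP-D3(BJ)/def2-SVP, in electronic energy, moves the barrier, counted from the separated molecules, by 0.4 kcal/mol, which counts as about the same.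

Now for free energy, the quantity the forecast spoke of. With the saddle point and the minima on both sides kept as optimised at B3LYP-D3(BJ)/def2-SVP, the barrier in free energy (harmonic, 1 M) above the separated molecules in the gas phase comes to 25.9 kcal/mol at B3LYP-D3(BJ)/def2-SVP, 29.5 kcal/mol at M06-2X/6-31G(d), 26.5 kcal/mol at PBE0-D3(BJ)/def2-SVP, 33.5 kcal/mol at ωB97X-D/def2-TZVP and 31.0 kcal/mol at ωB97M-V/def2-TZVP. The blind forecast of 29.0 kcal/mol for the barrier in free energy (harmonic, 1 M) above the separated molecules at ωB97M-V/def2-TZVP//B3LYP-D3(BJ)/def2-SVP in the gas phase was 2.0 kcal/mol too low, which counts as a hit. The step as a whole carries a -60.5 kcal/mol reaction energy in free energy (harmonic, 1 M) between the separate, relaxed molecules of the two sides at ωB97M-V/def2-TZVP//B3LYP-D3(BJ)/def2-SVP in the gas phase.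

On to the geometry of the saddle point. Take the bond at the methyl-bearing carbon. The optimised structure has N1-C5 at 2.28 Å at the transition state. The forecast of 2.30 Å for N1-C5 was 0.02 Å too long, which counts as a hit. Now the bond at the bromine-bearing carbon, where the same structure shows N9-C8 at 2.16 Å. The forecast of 2.15 Å for N9-C8 was 0.01 Å too short, which counts as a hit. For scale, look at the new ring, with N1-C5 at 1.37 Å at the product end of the path and N9-C8 at 1.35 Å.

How far have the bonds come? A second measure helps here: by bond order is meant the Wiberg bond order in the IAO basis, by charge the IAO charge, at B3LYP-D3(BJ)/def2-SVP. The forming pair shows an N1-C5 bond order of 0.23 at the transition state and an N9-C8 bond order of 0.30. The two other changing bonds show an N2-N9 bond order of 2.14 and a C5-C8 bond order of 2.46. As a share of the whole change, N1-C5 stands at 19% of its change in bond order, and N9-C8 stands at 22% of its change in bond order. On average the two forming bonds stand at 20% of their change in bond order. What about the balance between the pair? N9-C8 and N1-C5 are about equally far along at the transition state, and the structure carries a synchronicity of 0.92 at the transition state. The blind forecast that the transition state would be early holds: the transition state is early.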